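The forecaster thought first of the two trifluoromethyl groups on the triple bond. It reasoned that they should make the alkyne a strong electrophile with a low-lying empty orbital.

What exactly is drawn? The reaction reads `CN(C)C(=O)[CH:8]=[N+:7]=[N-:2].FC(F)(F)[C:6]#[C:5]C(F)(F)F>>CN(C)C(=O)[C@@H:8]1[N:7]=[N:2][C:5](C(F)(F)F)=[C:6]1C(F)(F)F`. As drawn, from left to right, this step is a 1,3-dipolar cycloaddition of a diazo compound to an alkyne. Partner A is `CN(C)C(=O)[CH:8]=[N+:7]=[N-:2]`, which bears N2, N7 and C8, and partner B is `FC(F)(F)[C:6]#[C:5]C(F)(F)F`, which bears C5 and C6.

Which atoms are involved? On the left, C8 carries one hydrogen and the dimethylamide group and is bonded to N7, and N7 is bonded to the terminal N2. C5 and C6 are the two carbons of the triple bond. Each bears one trifluoromethyl group, so the alkyne looks the same from either end. On the right, C8, N7, N2, C5 and C6 close a ring of five atoms, with the dimethylamide group still on C8. Two bonds form, C8-C6 and N2-C5. C8-N7 drops to a single bond, and the ring shows double bonds at N7-N2 and at C6-C5.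

How would the two new bonds share the work? The forecaster reasoned that the amide on C8 should withdraw electron density from the dipole. It expected the main interaction to run from the filled orbital of the dipole into the empty orbital of the alkyne. That filled orbital should have its largest coefficient on the carbon terminus. The forecaster concluded that C8-C6 should be the more advanced bond and that N2-C5 should trail somewhat. It expected both forming bonds to be long at the saddle point, the carbon-nitrogen contact the longer of the two.

How hard should the climb be? The forecaster reasoned that the strongly activated alkyne should keep the barrier down. It argued that the symmetric substitution should add no regiochemical penalty.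

Where on the path should the saddle point lie? The forecaster inferred an early transition state from the strongly exothermic ring formation and from those long distances.

Now to the calculation, and to the height of the barrier. The level is ωB97M-V/def2-TZVP//B3LYP-D3(BJ)/def2-SVP in the gas phase, the energies are given in electronic energy with zero-point energy and a barrier is counted from the complex of the two partners, unless something else is named. Next comes the climb from the complex, level by level. With the saddle point and the minima on both sides kept as optimised at B3LYP-D3(BJ)/def2-SVP, the barrier in electronic energy with zero-point energy above the complex of the two partners in the gas phase comes to 13.6 kcal/mol at B3LYP-D3(BJ)/def2-SVP, 14.4 kcal/mol at M06-2X/6-311+G(d,p), 12.2 kcal/mol at PBE0-D3(BJ)/def2-SVP, 15.1 kcal/mol at ωB97X-D/6-311+G(d,p) and 15.1 kcal/mol at ωB97M-V/def2-TZVP. The blind forecast of 13.0 kcal/mol for the barrier in electronic energy with zero-point energy above the complex of the two partners at ωB97M-V/def2-TZVP//B3LYP-D3(BJ)/def2-SVP in the gas phase came out 2.1 kcal/mol too low.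

What does the climb cost each molecule, and what comes back? The electronic distortion energy of partner A at B3LYP-D3(BJ)/def2-SVP in the gas phase, 15.9 kcal/mol, is larger than that of partner B, 12.2 kcal/mol. Against this the calculation sets an electronic interaction energy of -23.7 kcal/mol between the two distorted partners at the transition state at B3LYP-D3(BJ)/def2-SVP in the gas phase. The descent to the ring ends with a reaction energy of -47.7 kcal/mol in electronic energy with zero-point energy between the minima at the two ends of the path at ωB97M-V/def2-TZVP//B3LYP-D3(BJ)/def2-SVP in the gas phase.

What does the saddle point look like? At the saddle point the reacting atoms form a ring of five atoms in the s-cis form: the oxygen of the carbonyl group on C8 lies on the same side of its bond to C8 as the double bond C8-N7. The path has a single stage, and the saddle point has a single imaginary frequency of 357i cm-1.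

How long are the new contacts there? The optimised structure has C8-C6 at 2.24 Å at the transition state. The forecast of 2.22 Å for C8-C6 came out 0.02 Å too short, which counts as a hit. The second contact stands at the saddle point with N2-C5 at 2.28 Å. The forecast of 2.50 Å for N2-C5 came out 0.22 Å too long. In the finished ring the computed values are C8-C6 at 1.49 Å at the product end of the path and N2-C5 at 1.43 Å. In the motion across the saddle, C8-C6 makes up 60% of the stretching of the two forming bonds in the imaginary mode, and N2-C5 makes up 40% of the stretching of the two forming bonds in the imaginary mode.

The remaining question is the position of the saddle point on the path. The charges are IAO charges and the bond orders are of Wiberg's kind, in the IAO basis, at B3LYP-D3(BJ)/def2-SVP. For the new bonds the calculation has a C8-C6 bond order of 0.30 at the transition state and an N2-C5 bond order of 0.25. The bonds of the old framework stand at a C8-N7 bond order of 1.28, a C6-C5 bond order of 2.47 and an N7-N2 bond order of 2.36. Measured against the whole path, C8-C6 has made 30% of its change in bond order, and N2-C5 has made 23% of its change in bond order. On average the two forming bonds stand at 26% of their change in bond order, and the two bonds show a synchronicity of 0.86 at the transition state. The blind forecast that the transition state would be early holds: the transition state is early.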